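Start with what the forecaster had in front of it: the structures, the bonds that change, the level, the medium and the questions asked. It saw no number of the calculation. Here is the reaction as drawn: `[C@]12(C)[C@@H]3C[C@H](CC1)[C@]([C@@H](C3)[C@@H]([N:6]2CCC[CH2:9][Br:8])CC)(C)NC(C)=O>>C[C@@]12CC[C@H]3C[C@@H]1C[C@@H]([C@@H]([N+:6]12[CH2:9]CCC1)CC)[C@]3(NC(=O)C)C.[Br-:8]`. The reaction is a cyclisation in which an amine drives out bromide from its own chain.

What can you read off the drawing yourself? N6 is a ring nitrogen bonded to a chain of four carbons, and the terminal carbon of that chain, C9, bears Br8. The product has one new five-membered ring, and bromide stands apart as an anion. N6-C9 forms and C9-Br8 breaks.

So what did the forecaster make of the barrier? The forecaster reasoned that two neutral centres would become a cation and an anion in the gas phase, and it expected that separation of charge to cost energy. It thought a ring closure would pay less in entropy than a reaction between two molecules. It expected the tether to bend the attack angle at some cost. It reasoned that forming a quaternary centre inside a rigid cage would cost energy too. It thought a weak contact from the amide hydrogen to the departing bromide might offset part of the charge penalty. The forecaster concluded with one value for the barrier.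

And the lengths? It expected C9-Br8 to be stretched at the transition state. It expected N6-C9 to be slightly long because the ring constraint would hinder close approach.

Now the calculation. The origin of both energies and geometries is OrbMol v2 (a neural network potential). For the energies, the zero is the minimum on the reactant side, with gas-phase free energy (298 K and 1 atm, low modes treated after Grimme).

How high is the climb? The calculation yields a barrier of 32.3 kcal/mol. The blind guess of 25.0 kcal/mol for the barrier proved 7.3 kcal/mol too low. For the step as a whole, you have a reaction energy that comes to 13.1 kcal/mol from the first minimum to the last, the products staying together as an ion pair. One starting conformer stands behind the barrier.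

Turn to the two changing bonds. One convention comes here: GFN2-xTB provided the bond orders, of Wiberg's kind. What do the bond orders say of the saddle point? You read an N6-C9 bond order of 0.38 at the saddle point beside a C9-Br8 bond order of 0.49.

What about the lengths, taking the breaking bond to begin with? The optimised structures have C9-Br8 of length 1.95 Å in the path's first minimum, and next comes C9-Br8 at 2.55 Å at the transition state. The guess of 2.52 Å for C9-Br8 lay 0.03 Å too short.

And the forming bond? Its computed values are N6-C9 at 1.53 Å at the path's product end, and beside that N6-C9 at 2.01 Å at the transition state. The forecast of 2.03 Å for N6-C9 came out 0.02 Å too long. The potential stands in for ωB97M-V with def2-TZVPD. The uphill reaction energy belongs to the gas phase. A polar solvent stabilises the ammonium and bromide ions, and there such a ring closure runs downhill.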